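Before any energy, what does the drawing itself say? Here is the step: `C/[CH:7]=[N+:5](/C)[O-:8].C/[CH:1]=[CH:6]/CO>>C[C@H:7]1[N:5](C)[O:8][C@@H:1](C)[C@@H:6]1CO`. C7 carries a methyl group and one hydrogen, and it is doubly bonded to N5. N5 bears another methyl group and a formal positive charge, and it is joined to O8, which has a formal negative charge. On the other molecule, C1 carries a methyl group, and its double-bond partner C6 carries a hydroxymethyl group. What has to change can be read from the two sides. C7-C6 forms and O8-C1 forms, and the product has a ring of five atoms: C7, N5, O8, C1 and C6. C7-N5 drops to a single bond, and C6-C1 drops to a single bond.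

As drawn, from left to right, this step is a 1,3-dipolar cycloaddition of a nitrone to an alkene.

At the saddle point the reacting atoms form a ring of five atoms, and the shape is exo, with methyl as the reference group. The saddle point and the minima on both sides were optimised at B3LYP-D3(BJ)/def2-SVP in gas phase. Every other level here is a single point on those geometries.

A sceptic asks what a barrier is worth before quoting it. A barrier belongs to a level. How far, then, does this one differ at each of the four other levels? One convention stands behind what comes: energies are given in electronic energy at B3LYP-D3(BJ)/def2-SVP in the gas phase and a barrier is counted from the separated molecules, unless something else is named.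

What happens at the level with the same name and basis set, minus the suffix on the functional's name? With B3LYP-D3(BJ)/def2-SVP as the reference, B3LYP/def2-SVP//B3LYP-D3(BJ)/def2-SVP gives a barrier, counted from the separated molecules, that is 9.6 kcal/mol higher, in electronic energy in the gas phase. What does another level with that basis set do? With B3LYP-D3(BJ)/def2-SVP as the reference, PBE0-D3(BJ)/def2-SVP//B3LYP-D3(BJ)/def2-SVP moves the barrier, counted from the separated molecules, by no more than 0.8 kcal/mol, in electronic energy in the gas phase: the two values count as about the same. And if the basis set of that last level is changed? With B3LYP-D3(BJ)/def2-SVP as the reference, PBE0-D3(BJ)/def2-TZVP//B3LYP-D3(BJ)/def2-SVP gives a barrier, counted from the separated molecules, that is 5.3 kcal/mol higher, in electronic energy in the gas phase. What remains is one further level. With B3LYP-D3(BJ)/def2-SVP as the reference, ωB97M-V/def2-TZVP//B3LYP-D3(BJ)/def2-SVP gives a barrier, counted from the separated molecules, that is 7.1 kcal/mol higher, in electronic energy in the gas phase.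

What, then, are the barriers themselves, with the geometry's own level at the head of the same order? Keeping the structures of the saddle point and of the minima on both sides as B3LYP-D3(BJ)/def2-SVP gave them, the barrier in electronic energy above the separated molecules in the gas phase is 9.4 kcal/mol at B3LYP-D3(BJ)/def2-SVP, 19.0 kcal/mol at B3LYP/def2-SVP, 8.6 kcal/mol at PBE0-D3(BJ)/def2-SVP, 14.7 kcal/mol at PBE0-D3(BJ)/def2-TZVP and 16.5 kcal/mol at ωB97M-V/def2-TZVP.

How far apart do the two ends of the path lie? The geometry's own level gives a -29.3 kcal/mol reaction energy at B3LYP-D3(BJ)/def2-SVP in the gas phase, in electronic energy, between the separate, relaxed molecules of the two sides. Next in the order comes a -21.2 kcal/mol reaction energy at B3LYP/def2-SVP//B3LYP-D3(BJ)/def2-SVP in the gas phase, in electronic energy, between the separate, relaxed molecules of the two sides. The calculation then has a -35.8 kcal/mol reaction energy at PBE0-D3(BJ)/def2-SVP//B3LYP-D3(BJ)/def2-SVP in the gas phase, in electronic energy, between the separate, relaxed molecules of the two sides. With the other basis set there stands a -30.0 kcal/mol reaction energy at PBE0-D3(BJ)/def2-TZVP//B3LYP-D3(BJ)/def2-SVP in the gas phase, in electronic energy, between the separate, relaxed molecules of the two sides. The order closes with a -32.5 kcal/mol reaction energy at ωB97M-V/def2-TZVP//B3LYP-D3(BJ)/def2-SVP in the gas phase, in electronic energy, between the separate, relaxed molecules of the two sides.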